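`C=CC[N+:9](=[CH2:7])[O-:1].C1CC1[CH:5]=[CH2:3]`

Start with what the drawing gives. The same nitrone goes into both reactions, `C=CC[N+:9](=[CH2:7])[O-:1]`, with an allyl group on N9, and its reacting ends are C7 and O1. The alkene partner has a bare terminal carbon, C3, and one group on C5. That group is the one change. In the cyclopropyl member C5 carries a cyclopropyl ring, `[CH2:3]=[CH:5]C1CC1`; in the nitro member it carries a nitro group, `[CH2:3]=[CH:5][N+](=O)[O-]`. Either way the group sits directly on an atom that gains a bond: C7-C5 forms, O1-C3 forms, and a ring of five atoms closes through N9.

From the structures, the forecaster reasoned that a nitro group would pull electron density out of the double bond and would lower its empty orbital. The forecaster reasoned that the filled orbital of the nitrone would then interact better with that empty orbital. The forecaster thought a cyclopropyl ring would offer no such help and would leave the alkene behaving much like a simple one. The forecaster expected the nitro member to have the lower barrier. It guessed at the size of the gap too.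

Barriers are counted from the separated molecules; unless something else is named they are given in electronic energy, in the gas phase, at ωB97M-V/def2-TZVP//B3LYP-D3(BJ)/def2-SVP. On the order of the two members, the blind forecast that the nitro member would have the lower barrier holds: the barrier in electronic energy above the separated molecules at ωB97M-V/def2-TZVP//B3LYP-D3(BJ)/def2-SVP in the gas phase for the nitro member, 2.5 kcal/mol, is lower than that for the cyclopropyl member, 14.3 kcal/mol. The blind forecast of 6.0 kcal/mol for the gap by which the nitro member would lie below the other, both barriers taken in electronic energy above the separated molecules at ωB97M-V/def2-TZVP//B3LYP-D3(BJ)/def2-SVP in the gas phase, came out 5.8 kcal/mol too small. Set directly side by side, the barrier in electronic energy above the separated molecules at ωB97M-V/def2-TZVP//B3LYP-D3(BJ)/def2-SVP in the gas phase of the nitro member lies 11.8 kcal/mol below that of the cyclopropyl member.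

Now the transition states. Charges are IAO charges and bond orders are Wiberg bond orders in the IAO basis, at B3LYP-D3(BJ)/def2-SVP. The bonds to ask about are the two forming ones: C7-C5, on the carbon that carries the group, and O1-C3, at the other end of the alkene. At the transition state of the cyclopropyl member, C7-C5 and O1-C3 are about equally far along. The two members are about the same in the mean share of their change in bond order that the two forming bonds have made and the charge on C5, all at the transition state. How evenly the bonds change is the next thing to read. The synchronicity at the transition state of the cyclopropyl member, 0.94, is larger than that at the transition state of the nitro member, 0.82. On position along the path, the transition state is central in both members.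

Both products keep the group on C5 of the new ring, `C=CCN1C[C@H](C2CC2)CO1` and `C=CCN1C[C@H]([N+](=O)[O-])CO1`. At the end of the step, the reaction energy in electronic energy between the separate, relaxed molecules of the two sides at ωB97M-V/def2-TZVP//B3LYP-D3(BJ)/def2-SVP in the gas phase for the nitro member, -36.7 kcal/mol, is lower than that for the cyclopropyl member, -33.3 kcal/mol.

Back at the transition state, three reacting atoms remain to compare. At the nitrone carbon, the charge on C7 at the transition state of the cyclopropyl member, -0.19 e, is more negative than that at the transition state of the nitro member, -0.16 e. At the nitrone oxygen, the charge on O1 at the transition state of the cyclopropyl member, -0.43 e, is more negative than that at the transition state of the nitro member, -0.39 e. On the terminal carbon of the alkene, the charge on C3 at the transition state of the nitro member, -0.17 e, is more positive than that at the transition state of the cyclopropyl member, -0.23 e.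

Does the charge on C3 go along with the barrier here?

In this pair the lower barrier in electronic energy above the separated molecules at ωB97M-V/def2-TZVP//B3LYP-D3(BJ)/def2-SVP in the gas phase goes with the less negative charge on C3 at the transition state.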